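In the reaction `c1ccc([N-:8][N+:6]#[CH:4])cc1.C[C:9]#[CH:3]>>C[c:9]1[n:8](-c2ccccc2)[n:6][cH:4][cH:3]1`, the phenyl group sits on N8, the formally negative nitrogen, which is bonded to the formally positive N6; N6 in turn is triply bonded to C4, which bears one hydrogen. In the other molecule, the methyl group sits on C9 of the triple bond C3-C9, and C3 bears one hydrogen. As drawn, from left to right, this step is a 1,3-dipolar cycloaddition of a nitrile imine to an alkyne. Two bonds form, C4-C3 and N8-C9. The new ring holds C3, C4, N6, N8 and C9, with the phenyl group on N8 and the methyl group on C9. At the transition state the reacting atoms form a ring of five atoms.

The forecaster reasoned that the phenyl group on N8 would delocalise the negative charge and raise the barrier. The methyl group on C9 should reduce the electrophilicity of the alkyne. The unhindered C4 and the small alkyne were expected to keep the dipole very reactive. For the overall change the forecaster reasoned that the two pi bonds of the alkyne and a high-energy dipole would become two new sigma bonds and an aromatic ring. It reasoned that the new ring would add further driving force. The step should be strongly exothermic.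

The height of the barrier is the next question. Here the level is ωB97M-V/def2-TZVP//B3LYP-D3(BJ)/def2-SVP in the gas phase, energies are told in electronic energy and a barrier is measured from the separated molecules, save where something else is named. The calculation gives a barrier that comes to 8.7 kcal/mol above the separated molecules, in electronic energy at ωB97M-V/def2-TZVP//B3LYP-D3(BJ)/def2-SVP in the gas phase. The blind forecast of 10.0 kcal/mol for the barrier in electronic energy above the separated molecules at ωB97M-V/def2-TZVP//B3LYP-D3(BJ)/def2-SVP in the gas phase was 1.3 kcal/mol too high, which counts as a hit.

The reactant end of the path is a complex of the two molecules, and this second starting point brings a barrier that comes to 12.9 kcal/mol above the complex of the two partners, in electronic energy at ωB97M-V/def2-TZVP//B3LYP-D3(BJ)/def2-SVP in the gas phase. The level used for the geometries yields a barrier that comes to 5.0 kcal/mol above the separated molecules, in electronic energy at B3LYP-D3(BJ)/def2-SVP in the gas phase. Counted from the complex of the two partners the barrier in electronic energy at B3LYP-D3(BJ)/def2-SVP in the gas phase is 5.2 kcal/mol higher than counted from the separated molecules. One caution: in a basis of this size each partner borrows the other's basis functions once the two are close, which lowers the complex and the transition state by a few kcal/mol against the separated molecules (basis-set superposition).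

The next question is the level of theory, with the same geometries throughout. The barrier in electronic energy above the separated molecules in the gas phase, always with the saddle point and the minima on both sides as optimised at B3LYP-D3(BJ)/def2-SVP, comes to 5.0 kcal/mol at B3LYP-D3(BJ)/def2-SVP, 6.9 kcal/mol at B3LYP-D3(BJ)/def2-TZVP, 8.2 kcal/mol at M06-2X/6-311+G(d,p), 9.7 kcal/mol at ωB97X-D/def2-TZVP and 8.7 kcal/mol at ωB97M-V/def2-TZVP. Expressed as shifts, with B3LYP-D3(BJ)/def2-SVP as the reference, B3LYP-D3(BJ)/def2-TZVP//B3LYP-D3(BJ)/def2-SVP gives a barrier, counted from the separated molecules, that is 1.9 kcal/mol higher, in electronic energy in the gas phase. In the same way, with B3LYP-D3(BJ)/def2-SVP as the reference, M06-2X/6-311+G(d,p)//B3LYP-D3(BJ)/def2-SVP gives a barrier, counted from the separated molecules, that is 3.2 kcal/mol higher, in electronic energy in the gas phase. The third shift reads alongside these: with B3LYP-D3(BJ)/def2-SVP as the reference, ωB97X-D/def2-TZVP//B3LYP-D3(BJ)/def2-SVP gives a barrier, counted from the separated molecules, that is 4.7 kcal/mol higher, in electronic energy in the gas phase.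

Continuum solvent comes last. Going from the gas phase to a conductor-like polarizable continuum model of acetonitrile at B3LYP-D3(BJ)/def2-SVP, in electronic energy, raises the barrier, counted from the separated molecules, by 1.8 kcal/mol. Going from the gas phase to the SMD (solvation model based on density) continuum model of acetonitrile at B3LYP-D3(BJ)/def2-SVP, in electronic energy, raises the barrier, counted from the separated molecules, by 1.1 kcal/mol. Going from the gas phase to the SMD (solvation model based on density) continuum model of toluene at B3LYP-D3(BJ)/def2-SVP, in electronic energy, moves the barrier, counted from the separated molecules, by 0.5 kcal/mol: the two values count as about the same.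

The step leads to the product `Cc1ccnn1-c1ccccc1`. It has a reaction energy that comes to -108.7 kcal/mol between the separate, relaxed molecules of the two sides, in electronic energy at ωB97M-V/def2-TZVP//B3LYP-D3(BJ)/def2-SVP in the gas phase. The blind forecast of -76.0 kcal/mol for the reaction energy in electronic energy between the separate, relaxed molecules of the two sides at ωB97M-V/def2-TZVP//B3LYP-D3(BJ)/def2-SVP in the gas phase was 32.7 kcal/mol too high. The path has a reaction energy that comes to -104.5 kcal/mol between the minima at the two ends of the path, in electronic energy at ωB97M-V/def2-TZVP//B3LYP-D3(BJ)/def2-SVP in the gas phase. The same path has a reaction energy that comes to -100.9 kcal/mol between the minima at the two ends of the path, in electronic energy at B3LYP-D3(BJ)/def2-SVP in the gas phase.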